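What happens to this reaction when the ethyl group on the ring is replaced by an acetamido group?

Start with what stays the same. Both reactions use the aldehyde `O=CCF`, and both run as drawn here for the ethyl case: `CC[c:4]1o[cH:1][cH:5][cH:7]1.FC[CH:2]=[O:6]>>CC[C@@:4]12O[C@@H:1]([CH:5]=[CH:7]1)[O:6][C@@H:2]2CF`. The aldehyde carbon C2 joins ring carbon C4, and the aldehyde oxygen O6 joins ring carbon C1. C4 and C1 are the two carbons bonded to the oxygen of the five-membered ring. Two bonds form, C4-C2 and C1-O6. At the transition state the reacting atoms form a ring of six atoms, exo in both members.

Now the one change. The ethyl member starts from `CC[c:4]1[cH:7][cH:5][cH:1]o1`, the acetamido member from `CC(=O)N[c:4]1[cH:7][cH:5][cH:1]o1`. The group varies on C4, and C4 is itself one end of the new bond C4-C2. The change therefore sits directly on a reacting atom. C1 carries a hydrogen in both.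

That leaves three questions. How high is the barrier in each member? What happens to each new bond at the transition state? Where does the step end?

Energies come in here: what follows is electronic energy at ωB97M-V/def2-TZVP on geometries from B3LYP-D3(BJ)/def2-SVP in the gas phase, with each barrier counted from the separated molecules, wherever nothing else is named. For the barrier itself, from the ethyl member to the acetamido member the barrier in electronic energy above the separated molecules at ωB97M-V/def2-TZVP//B3LYP-D3(BJ)/def2-SVP in the gas phase goes down by 2.6 kcal/mol, from 21.7 kcal/mol to 19.1 kcal/mol.

Next, the two saddle points. By bond order is meant the Wiberg bond order in the IAO basis, by charge the IAO charge, at B3LYP-D3(BJ)/def2-SVP. The transition state is central in both members.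

Take C4-C2 to begin with, the bond at the carbon that carries the group. How long is it in each member, and what charges sit on the other reacting atoms? The two members are about the same in the C4-C2 distance, the charge on C1, the charge on C2 and the charge on O6, all at the transition state.

Turn to the other new bond, on the opposite side of the ring oxygen. How long is it? C1-O6 at the transition state of the acetamido member, 2.06 Å, is longer than that bond at the transition state of the ethyl member, 2.00 Å. Within the acetamido member, how do the two bonds stand to each other? C4-C2 is further along than C1-O6 at the transition state of the acetamido member.

Back at the carbon with the group, what charge does it carry? The charge on C4 at the transition state of the ethyl member, 0.17 e, is more negative than that at the transition state of the acetamido member, 0.24 e.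

And the end of the step, the bridged products `CC[C@@]12C=C[C@@H](O[C@@H]1CF)O2` and `CC(=O)N[C@]12C=C[C@H](O[C@H]1CF)O2`? The reaction energy in electronic energy between the separate, relaxed molecules of the two sides at ωB97M-V/def2-TZVP//B3LYP-D3(BJ)/def2-SVP in the gas phase for the ethyl member, -2.5 kcal/mol, is higher than that for the acetamido member, -4.0 kcal/mol.

How does the C1-O6 distance go with the barrier in this pair?

In this pair the lower barrier in electronic energy above the separated molecules at ωB97M-V/def2-TZVP//B3LYP-D3(BJ)/def2-SVP in the gas phase goes with the longer C1-O6 distance at the transition state.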